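On seeing `COC(=O)[N:9]=[N+:4]=[N-:8].C[CH:3]=[CH2:7]>>COC(=O)[N:9]1[N:4]=[N:8][C@H:3](C)[CH2:7]1`, the forecaster thought of the ester group on N9 as the place to start. The step drawn here, read from left to right, is a 1,3-dipolar cycloaddition of an azide to an alkene. In the drawing, partner A is `COC(=O)[N:9]=[N+:4]=[N-:8]`, which bears N4, N8 and N9, and partner B is `[CH2:7]=[CH:3]C`, which bears C3 and C7. N9 sits between the ester carbon and N4, N4 is the middle nitrogen of the azide, and N8 is its far end. The azide as drawn has a formal positive charge on N4 and a formal negative charge on N8. C3 carries the methyl group, and C7 is the methylene end of the double bond. Two bonds form, N9-C7 and N8-C3, and they close a ring of five atoms. In the product as drawn, N9-N4 and C7-C3 are single bonds, and the ring keeps a double bond between N4 and N8.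

The forecaster reasoned that the ester would pull electron density out of the azide and make it the electrophilic partner. Partner B was thought to be the one that gives electrons. The forecaster reasoned that the methyl group on C3 would lift the occupied orbital of the alkene slightly and bias its electron density toward C7. The forecaster thought that N8 would be the more electrophilic end of partner A. The forecaster judged the pairing of N8 with C3 and of N9 with C7 to be mismatched; it reasoned that the two preferences would partly cancel. The forecaster expected N8-C3 to be somewhat the shorter forming bond because N8 should be the strongest acceptor site; it also thought that the methyl group on C3 would resist a little and keep the two distances close. The forecaster reasoned that the azide must bend and the alkene double bond must be disrupted before the new bonds pay off. It expected the ester to reduce that cost and the mismatched pairing to add a little back. The forecaster concluded that the transition state would be central. It guessed one figure for the barrier and one for each forming bond.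

Now the calculation. It locates a saddle point with a single imaginary frequency of 340i cm-1, and the path has a single stage. In the motion across that saddle point, N9-C7 makes up 35% of the stretching of the two forming bonds in the imaginary mode, and N8-C3 makes up 65% of the stretching of the two forming bonds in the imaginary mode.

The geometry comes next, starting at the nitrogen that carries the ester. The optimised structure has an N9-C7 distance of 2.17 Å at the transition state. The forecast of 2.27 Å for N9-C7 came out 0.10 Å too long, which counts as a hit. At the far end of the azide, the same structure has an N8-C3 distance of 2.15 Å. The forecast of 2.18 Å for N8-C3 came out 0.03 Å too long, which counts as a hit. The ring at the end of the path has an N9-C7 distance of 1.46 Å at the product end of the path and an N8-C3 distance of 1.49 Å.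

How high is the climb to that structure? What follows is electronic energy with zero-point energy at ωB97M-V/def2-TZVP on geometries from B3LYP-D3(BJ)/def2-SVP in the gas phase, with each barrier counted from the separated molecules, wherever nothing else is named. Pulling each molecule into the shape it has at the saddle point carries a price. For the azide, the calculation has an electronic distortion energy of partner A of 23.0 kcal/mol at B3LYP-D3(BJ)/def2-SVP in the gas phase. For the alkene, it has an electronic distortion energy of partner B of 6.0 kcal/mol at B3LYP-D3(BJ)/def2-SVP in the gas phase. The contact between the two brings an electronic interaction energy of -15.2 kcal/mol between the two distorted partners at the transition state at B3LYP-D3(BJ)/def2-SVP in the gas phase. Between the two ends of the step stands a reaction energy that comes to -27.9 kcal/mol in electronic energy with zero-point energy between the separate, relaxed molecules of the two sides at ωB97M-V/def2-TZVP//B3LYP-D3(BJ)/def2-SVP in the gas phase. The climb appears in one form as a 13.9 kcal/mol barrier in electronic energy above the separated molecules at B3LYP-D3(BJ)/def2-SVP in the gas phase. In a second form, the figure is a 22.3 kcal/mol barrier in electronic energy with zero-point energy above the separated molecules at ωB97M-V/def2-TZVP//B3LYP-D3(BJ)/def2-SVP in the gas phase. The blind forecast of 17.5 kcal/mol for the barrier in electronic energy with zero-point energy above the separated molecules at ωB97M-V/def2-TZVP//B3LYP-D3(BJ)/def2-SVP in the gas phase came out 4.8 kcal/mol too low.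

The remaining question is how far the bonds have moved at the saddle point. For that, charges are IAO charges and bond orders are Wiberg bond orders in the IAO basis, at B3LYP-D3(BJ)/def2-SVP. The two new bonds show an N9-C7 bond order of 0.31 at the transition state and an N8-C3 bond order of 0.35. Alongside these stand an N9-N4 bond order of 1.36, a C7-C3 bond order of 1.56 and an N4-N8 bond order of 2.14. Measured against the ring, N9-C7 has covered 32% of the way to its product bond order, and N8-C3 has covered 36% of the way to its product bond order. The two forming bonds have made 34% of their change in bond order on average. The blind forecast that the transition state would be central does not hold: the transition state is early.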